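`C/[N:2]=[CH:1]/[C:9](Br)=[N+:5]=[N-:6]`

On the board we have a methyl group on N2, a lone hydrogen on C1, and on C9 a bromine together with the diazo unit N5 and N6: `C/[N:2]=[CH:1]/[C:9](Br)=[N+:5]=[N-:6]>>C[n:2]1[cH:1][c:9](Br)[n:5][n:6]1`. As drawn, N5 carries the plus charge and N6 the minus charge, and the product carries neither. The methyl group stays on N2 and the bromine stays on C9. Only the chain itself changes: N2, C1, C9, N5 and N6 end up as a five-membered ring, and the one bond that forms is N2-N6. As drawn, from left to right, this step is a ring closure of an alpha-diazoimine to a 1,2,3-triazole.

We take the saddle point and the minima on both sides as optimised at B3LYP-D3(BJ)/def2-SVP, and every other level here is a single point on those geometries. Two questions are open for us. How high is this saddle point above the reactant, and how far does that number differ from level to level? And what energy separates the two ends of the step? One convention for the board: unless something else is named, an energy here is an electronic energy at B3LYP-D3(BJ)/def2-SVP in the gas phase, and a barrier is counted from the reactant at its lowest located minimum.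

We begin with the shifts. Keeping the functional and changing the basis set, in electronic energy in the gas phase, the change from B3LYP-D3(BJ)/def2-SVP to B3LYP-D3(BJ)/6-31G(d)//B3LYP-D3(BJ)/def2-SVP moves the barrier, counted from the reactant at its lowest located minimum, by 0.3 kcal/mol, which counts as about the same. Now a second functional on that same basis set: in electronic energy in the gas phase, the change from B3LYP-D3(BJ)/def2-SVP to M06-2X/6-31G(d)//B3LYP-D3(BJ)/def2-SVP raises the barrier, counted from the reactant at its lowest located minimum, by 2.4 kcal/mol. A third functional brings us back to the basis set of the geometry: in electronic energy in the gas phase, the change from B3LYP-D3(BJ)/def2-SVP to ωB97X-D/def2-SVP//B3LYP-D3(BJ)/def2-SVP moves the barrier, counted from the reactant at its lowest located minimum, by 0.8 kcal/mol, which counts as about the same. We keep that third functional and change its basis set: in electronic energy in the gas phase, the change from B3LYP-D3(BJ)/def2-SVP to ωB97X-D/def2-TZVP//B3LYP-D3(BJ)/def2-SVP raises the barrier, counted from the reactant at its lowest located minimum, by 2.1 kcal/mol.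

Turning to the saddle point itself, the barrier in electronic energy above the reactant at its lowest located minimum in the gas phase, always with the saddle point and the minima on both sides as optimised at B3LYP-D3(BJ)/def2-SVP, comes to 7.8 kcal/mol at B3LYP-D3(BJ)/def2-SVP, 7.4 kcal/mol at B3LYP-D3(BJ)/6-31G(d), 10.2 kcal/mol at M06-2X/6-31G(d), 8.6 kcal/mol at ωB97X-D/def2-SVP and 9.8 kcal/mol at ωB97X-D/def2-TZVP.

Now the two ends of the step, the open chain and the triazole, in the same order of levels. At the geometry's own level, the calculation has a reaction energy of -25.4 kcal/mol in electronic energy between the separate, relaxed molecules of the two sides at B3LYP-D3(BJ)/def2-SVP in the gas phase. Next on the board comes a reaction energy of -26.3 kcal/mol in electronic energy between the separate, relaxed molecules of the two sides at B3LYP-D3(BJ)/6-31G(d)//B3LYP-D3(BJ)/def2-SVP in the gas phase. We write beneath it a reaction energy of -31.1 kcal/mol in electronic energy between the separate, relaxed molecules of the two sides at M06-2X/6-31G(d)//B3LYP-D3(BJ)/def2-SVP in the gas phase. The third functional brings a reaction energy of -31.6 kcal/mol in electronic energy between the separate, relaxed molecules of the two sides at ωB97X-D/def2-SVP//B3LYP-D3(BJ)/def2-SVP in the gas phase. With its other basis set, we close on a reaction energy of -29.6 kcal/mol in electronic energy between the separate, relaxed molecules of the two sides at ωB97X-D/def2-TZVP//B3LYP-D3(BJ)/def2-SVP in the gas phase.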